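In `COC[C:6](c1ccco1)=[O+:1][BH-:7](C)C>>COC[C@@H:6](c1ccco1)[O:1][B:7](C)C`, the reacting carbon C6 carries a methoxymethyl group, whose methylene carbon stands between C6 and the ether oxygen, and a furan ring bound through the ring carbon next to the ring oxygen. The step drawn here, read from left to right, is a hydride shift from boron to carbon in the Lewis adduct of a borane and a carbonyl compound. In the reactant, C6 is double-bonded to O1, which bears a formal positive charge and is also bonded to B7. B7 bears a formal negative charge and has four bonds: to O1, to two methyl groups and to H7. H7 passes from B7 to C6: H7-C6 forms and B7-H7 breaks. C6-O1 drops to a single bond. The product carries no formal charges, and B7 has three bonds in it. O1 links C6 to B7 as an oxygen with two single bonds. C6 has four different groups in the product: the former H7, O1, the methoxymethyl group and the furan ring. The product is drawn as one configuration at this stereocentre. The barriers told here are electronic energies, all at B3LYP-D3(BJ)/def2-SVP; every barrier is taken from the reactant at its lowest located minimum; a solvent model enters by single points alone, on the geometries optimised in the gas phase. This step's barrier stands at 15.3 kcal/mol in a conductor-like polarizable continuum model of acetonitrile and at 16.3 kcal/mol in the SMD (solvation model based on density) continuum model of acetonitrile, and the shift is +1.0 kcal/mol. With 257 steps of this class counted, eight of ten shifts lie from +0.3 kcal/mol to +0.8 kcal/mol, around a median of +0.6 kcal/mol; this step, itself counted, lies above that span. With a further step of the class in view, the class's rule gives that step's barrier in the SMD model of acetonitrile as the one in the conductor-like model of acetonitrile plus 0.6 kcal/mol; the margin that goes with the estimate is 0.3 kcal/mol, the farthest that the span runs from its median; the margin takes up the spread of the shift: how near a continuum model comes to a real solvent is another matter. Taking this step as the case, 15.3 kcal/mol plus 0.6 kcal/mol is 15.9 kcal/mol, and the calculation in the SMD model of acetonitrile has 16.3 kcal/mol, so that 0.4 kcal/mol lies between the two, outside the margin; without the 0.6 kcal/mol of the rule the gap is 1.0 kcal/mol.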